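A trimethylsilyl group on a methylene carbon and a furan ring on a carbonyl carbon: these are what the reactant brings to the reaction drawn as `C[Si:6](C)(C)[CH2:9][C:3](c1ccoc1)=[O:7]>>C[Si:6](C)(C)[O:7][C:3](c1ccoc1)=[CH2:9]`.

The step drawn here, read from left to right, is a 1,3-shift of a silyl group from carbon to oxygen.

Which atom carries what in the reactant? Si6 bears three methyl groups and C9, and those four bonds are all it has. C9 is the methylene carbon, with two hydrogens, Si6 and C3 as its neighbours. C3 is the carbonyl carbon, double-bonded to O7 and single-bonded to C9 and to a carbon of the furan ring. O7 is bonded to C3 alone. The reactant is a ketone with silicon on the carbon next to the carbonyl group.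

What is the furan ring as drawn? It has five members, four carbons and one oxygen. It is joined to the rest of the molecule through a ring carbon that has no bond to the ring oxygen. Its bonds are the same on both sides of the arrow, and so are those of the three methyl groups on silicon.

Which bonds change? Si6-O7 forms and Si6-C9 breaks. C9-C3 rises to a double bond, and C3-O7 drops to a single bond.

What is new in the product? It is a silyl enol ether. O7 now bridges C3 and Si6, and C9 has become a terminal methylene end, double-bonded to C3, which still bears the furan ring.

Both barriers count from the reactant at its lowest located minimum, at B3LYP-D3(BJ)/def2-SVP in the gas phase, with geometries and harmonic frequencies of that level; in this class one molecule passes through the saddle point. Added here is the change in zero-point energy, the energy that a molecule's vibrations keep even at absolute zero. This reaction's barrier: 33.6 kcal/mol in electronic energy, 32.5 kcal/mol with zero-point energy; the correction is -1.1 kcal/mol. 135 reactions counted for the class: a median correction of -1.0 kcal/mol, four in five between -1.2 kcal/mol and -0.8 kcal/mol. Among these reactions a correction of -1.0 kcal/mol brought the electronic barrier to the one with zero-point energy, within a margin of 0.2 kcal/mol, in at least four cases in five. Here: 33.6 kcal/mol less 1.0 kcal/mol leaves 32.6 kcal/mol, against 32.5 kcal/mol computed: 0.1 kcal/mol apart, inside the margin.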